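Question: for the transfer of the ethynyl group from `C#[C:4][CH2:7][OH:1]` to the ketone `C[C:9](=[O:5])C(C)C`, giving `C=O` and `C#CC(C)(O)C(C)C`, follow the changing bonds along the path and state where the transition state lies and how high it is.

The reacting atoms form a ring of six at the transition state: O1, H1, O5, C9, C4 and C7. Written with labels, the reaction is `C#[C:4][CH2:7][OH:1].CC(C)[C:9](C)=[O:5]>>[O:1]=[CH2:7].C#[C:4][C:9](C)(C(C)C)[OH:5]`. In the alcohol `C#[C:4][CH2:7][OH:1]`, C7 is the methylene carbon. It carries the hydroxyl oxygen O1, whose hydrogen is H1, and it is bonded to the alkyne carbon C4. In the ketone `CC(C)[C:9](C)=[O:5]`, C9 is the carbonyl carbon and O5 the carbonyl oxygen; C9 also bears a methyl and an isopropyl group.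

Going round the ring, every link changes. C9-C4 forms, which attaches the alkyne to the former carbonyl carbon. O5-H1 forms, which turns the carbonyl oxygen into a hydroxyl group. C7-C4 breaks and O1-H1 breaks, which frees the methylene carbon and its oxygen as formaldehyde. C7-O1 rises to a double bond, and C9-O5 drops to a single bond.

The drawn structures leave three things open. Where on the path does the transition state lie? Does the alkyne carbon C4 let go of C7 as it takes hold of C9, or does one of these changes run ahead of the other? And how high is the top?

Two conventions are needed for what follows. On the bonding measures, by bond order is meant the Wiberg bond order in the IAO basis, by charge the IAO charge. On the energies, unless something else is named, an energy here is an electronic energy at B3LYP-D3(BJ)/def2-SVP in the gas phase, and a barrier is counted from the complex of the two partners.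

Start in the middle of the path, and look at two things there: where H1 stands between its two oxygens, and how C4 is held by its two carbon neighbours. The calculation finds that at 50% of the stretch of the path in which the bonds change the electronic energy at B3LYP-D3(BJ)/def2-SVP in the gas phase is 49.5 kcal/mol above the complex of the two partners, with C9-C4 at 1.78 Å (bond order 0.60), O5-H1 at 1.18 Å (0.44), C7-C4 at 1.68 Å (0.74), O1-H1 at 1.19 Å (0.43).

As for the location of the top, the transition state comes at 51% of the stretch of the path in which the bonds change.

The sequence of the two carbon-carbon changes is the next question, and the computed answer is that along the path C7-C4 lags behind C9-C4. For the hydrogen and its two oxygens, along the path O5-H1 and O1-H1 change together.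

Now go to the product end. What remains to be seen there is the distance between formaldehyde carbon C7 and the alkyne carbon it has released, and what contact H1 keeps with its former oxygen O1. In the optimised path, at 99% of the stretch of the path in which the bonds change the electronic energy at B3LYP-D3(BJ)/def2-SVP in the gas phase is 24.7 kcal/mol above the complex of the two partners, with C9-C4 at 1.50 Å (bond order 0.98), O5-H1 at 0.98 Å (0.77), C7-C4 at 2.33 Å (0.11), O1-H1 at 1.67 Å (0.10).

That leaves the height. The climb to the saddle point comes out as a 49.6 kcal/mol barrier in electronic energy above the complex of the two partners at B3LYP-D3(BJ)/def2-SVP in the gas phase. A single-point energy on the same geometries yields a 55.9 kcal/mol barrier in electronic energy above the complex of the two partners at ωB97M-V/def2-TZVP//B3LYP-D3(BJ)/def2-SVP in the gas phase.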